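`CC(C)[C:1]1=[CH:2][CH2:9][N:4]=[N:7][C@@H:5]1C`

Student: When this ring loses dinitrogen, what separates the route to the E-alkene from the route to the Z-alkene, and how high is each barrier?

Tutor: Let us begin with the drawing and see which group sits where. The ring has six members. Start at C1, which carries the isopropyl group and is double-bonded to C2. C2 carries one hydrogen and is joined to C9, a methylene carbon. C9 is joined to the nitrogen N4, and N4 is double-bonded to the second nitrogen, N7. N7 is joined to C5, which carries a methyl group and one hydrogen and closes the ring to C1. The isopropyl group and the methyl group therefore stand on neighbouring carbons, and C5 is the one stereocentre.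

Now the bonds. Both paths make the same changes. C9-N4 and C5-N7 break, and the two nitrogens leave as dinitrogen. C9-C2 rises to a double bond, C1-C5 rises to a double bond, N4-N7 rises to a triple bond, and C2-C1 drops to a single bond. What remains is a diene: C1 keeps the isopropyl group and now bears a vinyl group made of C2 and C9, while C5 with its methyl group stands at the other end of the new double bond.

The fork lies in which way the methyl group on C5 turns as the ring opens. The two rings drawn for the paths are mirror images, and either enantiomer can take either path. The E-alkene path runs as `CC(C)[C:1]1=[CH:2][CH2:9][N:4]=[N:7][C@@H:5]1C>>CC(C)/[C:1]([CH:2]=[CH2:9])=[CH:5]\C.[N:4]#[N:7]`. The Z-alkene path runs as `CC(C)[C:1]1=[CH:2][CH2:9][N:4]=[N:7][C@H:5]1C>>CC(C)/[C:1]([CH:2]=[CH2:9])=[CH:5]/C.[N:4]#[N:7]`.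

From these drawings the forecaster pictured two roles for the groups on C5. On the Z-alkene path it mistakenly took the methyl group to point outward, away from C9, though there the methyl group turns inward and ends cis to the vinyl group. On the E-alkene path the forecaster reasoned, by the same mistake, that the methyl group would be forced inward, next to the hydrogens of C9, though there the methyl group turns outward. It reasoned that the isopropyl group would also be pushed into the methyl group on that path. The forecaster expected that the Z-alkene path would have the lower barrier, and it guessed a size for the gap.

The level is ωB97M-V/def2-TZVP//B3LYP-D3(BJ)/def2-SVP in the gas phase and the energies are given in electronic energy, unless something else is named; a barrier is counted from the reactant at its lowest located minimum. On the order of the two barriers, the blind forecast that the Z-alkene path would have the lower barrier does not hold: the barrier in electronic energy above the reactant at its lowest located minimum at ωB97M-V/def2-TZVP//B3LYP-D3(BJ)/def2-SVP in the gas phase on the E-alkene path, 12.5 kcal/mol, is lower than that on the Z-alkene path, 17.1 kcal/mol. The blind forecast of 2.0 kcal/mol for the gap by which the Z-alkene path would lie below the other, both barriers taken in electronic energy above the reactant at its lowest located minimum at ωB97M-V/def2-TZVP//B3LYP-D3(BJ)/def2-SVP in the gas phase, came out 6.6 kcal/mol too large.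

In the calculation, the barrier in electronic energy above the reactant at its lowest located minimum at ωB97M-V/def2-TZVP//B3LYP-D3(BJ)/def2-SVP in the gas phase of the Z-alkene path lies 4.6 kcal/mol above that of the E-alkene path. The E-alkene path is favoured over the Z-alkene path, of the paths computed. For the whole change from ring to diene and dinitrogen, the reaction energy in electronic energy between the separate, relaxed molecules of the two sides at ωB97M-V/def2-TZVP//B3LYP-D3(BJ)/def2-SVP in the gas phase on the E-alkene path, -32.2 kcal/mol, is higher than that on the Z-alkene path, -33.8 kcal/mol. A second pair of barriers belongs here: the barrier in electronic energy above the reactant at its lowest located minimum at B3LYP-D3(BJ)/def2-SVP in the gas phase on the Z-alkene path, 13.1 kcal/mol, is higher than that on the E-alkene path, 9.5 kcal/mol.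

Now to the transition states, with one convention in hand: by bond order is meant the Wiberg bond order in the IAO basis, by charge the IAO charge, at B3LYP-D3(BJ)/def2-SVP. The saddle point of the first path shows 1.81 Å for C9-N4 and 1.85 Å for C5-N7 at the E-alkene transition state. C5-N7 and C9-N4 are about equally far along at the E-alkene transition state, and the E-alkene transition state is early. The saddle point of the second path shows 1.89 Å for C9-N4 and 1.85 Å for C5-N7 at the Z-alkene transition state. At the Z-alkene transition state, C9-N4 and C5-N7 are about equally far along, and the Z-alkene transition state is central.

Set side by side, the two paths are about the same in the C5-N7 distance, the charge on C9, the charge on C5, the charge on N7 and the charge on N4, all at the transition state. Where the two differ, C9-N4 at the E-alkene transition state, 1.81 Å, is shorter than that bond at the Z-alkene transition state, 1.89 Å.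

And the C9-N4 distance at the transition state, does it go along with the barrier?

In this pair the lower barrier in electronic energy above the reactant at its lowest located minimum at ωB97M-V/def2-TZVP//B3LYP-D3(BJ)/def2-SVP in the gas phase goes with the shorter C9-N4 distance at the transition state.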